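Look at what sits on the reacting atoms in `O=C(NCC(C)C)[C@@H](NC([C@H]1N[CH:4]1)=O)CC(C)C.[CH2:8]=[CH:3]C(OC)=O>>C(OC)(=O)[CH:3][CH2:8][C@H:4]1N[C@@H]1C(=O)N[C@H](C(NCC(C)C)=O)CC(C)C`. The substrate holds a three-membered ring of two carbons and one nitrogen. C4 belongs to that ring: it carries one hydrogen and is drawn as the radical carbon, bonded to the ring nitrogen and to the other ring carbon, and that neighbour bears the amide chain. What about the methyl acrylate? C8 carries two hydrogens, while C3 carries one hydrogen and the methyl ester group.

What happens here is an attack of a carbon radical on an alkene bearing an acceptor group.

What has to change? C4-C8 forms, and C8-C3 drops to a single bond. In the product, the radical carbon is drawn at C3, beside the ester group. Now you have some open questions. How close are C4 and C8 in the transition state? How far has C8-C3 stretched there? And what do the energies say?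

Take the new bond. The optimised structure shows C4-C8 measuring 2.40 Å in the transition structure, and the product has C4-C8 of length 1.53 Å at the product end of the path. Now the alkene bond. The calculation gives a C8-C3 distance of 1.33 Å in the path's first minimum, then C8-C3 at 1.34 Å at the transition state, and then C8-C3 at 1.48 Å at the path's product end.

On to the energies: values are gas-phase electronic energy, counted from the complex of both partners. The origin of structures and energies is OrbMol v2, a neural network potential. How high is the climb? This step has a 3.7 kcal/mol barrier. And where does it finish? You arrive at a reaction energy of -33.8 kcal/mol between the path's two minima. The start is one located arrangement of the partners, in one conformer, which need not be the lowest. The potential imitates ωB97M-V with def2-TZVPD.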